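`C[N:2]=[N+:1]=[N-:9].CC(C)(C)C[C:6]#[CH:7]`

Five atoms form the ring in which the bonds change: N2, N1 and N9 of the azide and C6 and C7 of the alkyne, as drawn in `C[N:2]=[N+:1]=[N-:9].CC(C)(C)C[C:6]#[CH:7]>>CC(C)(C)C[c:6]1[n:9][n:1][n:2](C)[cH:7]1`. The azide is methyl azide, a chain of three nitrogen atoms. N2 carries the methyl group, N1 in the middle bears a formal positive charge, and N9 at the open end bears a formal negative charge. The alkyne has a terminal triple bond between C6 and C7. C7 is the terminal carbon and carries a hydrogen; C6 carries a methylene group, whose carbon is joined to a tert-butyl group. The two molecules add across each other: N2-C7 forms between the methyl-bearing nitrogen and the hydrogen-bearing carbon, and N9-C6 forms between the open end of the azide and the carbon with the methylene group. The product has a new five-membered ring of three nitrogen atoms and two carbon atoms. The formal charges are gone, and the triple bond has become a ring bond.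

This reaction's class has a card (a summary in numbers, counted over reactions of one class), which rests on 37 reactions of our own computing; each is, as drawn, a 1,3-dipolar cycloaddition of an azide to an alkyne; all of them pair an azide with a terminal alkyne; for each the path counted is the one that bonds the substituted carbon of the alkyne to the terminal nitrogen of the azide. From one of the card's reactions to the next the group on the azide's nitrogen and the group on the methylene carbon beside a terminal triple bond change; nothing else that is drawn differs among them. The level is ωB97M-V/def2-TZVP//B3LYP-D3(BJ)/def2-SVP in the gas phase, the energies are electronic, and a barrier counts from the separated molecules. On the card the middle eight tenths of the barriers run from 17.6 kcal/mol to 20.5 kcal/mol, around a median of 19.4 kcal/mol. The card checks itself: one member is left out and estimated by the median of the rest, and so each in turn; the mean miss is 0.8 kcal/mol, and for 89% of the members the estimate comes within two kcal/mol. Estimated from the other members alone, this reaction's barrier is 19.4 kcal/mol. This reaction's barrier from the calculation itself is 20.4 kcal/mol. Held against the range that eight in ten of the card's barriers fill, this barrier lies at its upper edge, within 0.1 kcal/mol of that end. Estimate and calculation lie 1.0 kcal/mol apart, the estimate too low; on the mean the card errs by 0.8 kcal/mol, so this miss is about as large. At the saddle point, the card has N2-C7 between 2.15 Å and 2.21 Å in eight of ten reactions and estimates 2.18 Å; calculated: 2.17 Å; the card has N9-C6 between 2.17 Å and 2.24 Å in eight of ten reactions and estimates 2.20 Å; calculated: 2.21 Å. In the calculation N9-C6 is the longer of the two forming bonds; the estimate has them equally long to within 0.03 Å.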